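`OC[C:4](/[CH:1]=[CH:6]\[CH:9]=[CH2:5])=[CH2:8]>>OC[C:4]1=[CH:1][CH:6]=[CH:9][CH2:5][CH2:8]1`

`Oc1ccc([C:4](/[CH:1]=[CH:6]\[CH:9]=[CH2:5])=[CH2:8])cc1>>Oc1ccc([C:4]2=[CH:1][CH:6]=[CH:9][CH2:5][CH2:8]2)cc1`

Each of the two reactions drawn here, read from left to right, is a 6 pi electrocyclic ring closure.

The hydroxymethyl member and the 4-hydroxyphenyl member share the same open chain of six carbons, running C8, C4, C1, C6, C9, C5, with double bonds at C4-C8, C6-C1 and C5-C9. C4 and C9 are drawn cis across C6-C1. C8 and C5 are the two methylene ends of the chain. In both reactions C5-C8 forms, and no bond breaks. C5-C9, C6-C1 and C4-C8 each drop to a single bond, while C9-C6 and C1-C4 each rise to a double bond.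

The one change sits on C4, an inner carbon of the chain, bonded directly to C8, one of the two atoms joined by the new bond. The hydroxymethyl member carries a hydroxymethyl group on C4. The 4-hydroxyphenyl member carries a benzene ring there, with its hydroxyl para to C4. Neither group has a bond that changes as drawn.

Each product is a cyclohexadiene, a six-membered carbon ring with two conjugated double bonds. In both products the varied group stands on C4, now doubly bonded to C1, and C5 and C8 are neighbouring ring methylenes.

The barriers are given in electronic energy, in the gas phase; one set of geometries, from B3LYP-D3(BJ)/def2-SVP, serves both levels; both members' barriers are counted from the reactant at its lowest located minimum; which barrier is the lower is said only for gaps over 1.0 kcal/mol. At B3LYP-D3(BJ)/def2-SVP one finds a barrier of 26.0 kcal/mol for the hydroxymethyl member and of 23.9 kcal/mol for the 4-hydroxyphenyl member; the 4-hydroxyphenyl member's is the lower by 2.1 kcal/mol. At ωB97M-V/def2-TZVP the barrier is 27.8 kcal/mol for the hydroxymethyl member and 27.0 kcal/mol for the 4-hydroxyphenyl member; at 0.8 kcal/mol apart the two are too close to call. The barriers move by +1.8 kcal/mol for the hydroxymethyl member and by +3.1 kcal/mol for the 4-hydroxyphenyl member between B3LYP-D3(BJ)/def2-SVP and ωB97M-V/def2-TZVP; taken as the 4-hydroxyphenyl member's barrier less the hydroxymethyl member's, the gap is -2.1 kcal/mol at B3LYP-D3(BJ)/def2-SVP and -0.8 kcal/mol at ωB97M-V/def2-TZVP, a move of 1.3 kcal/mol. Over 108 counted pairs, made of 88 reactions of this class, by size, the median move is 2.4 kcal/mol for a barrier and 0.7 kcal/mol for a gap, and eight gaps of ten move by 1.4 kcal/mol or less; where the gap is called at B3LYP-D3(BJ)/def2-SVP, in 74 pairs, the order holds at ωB97M-V/def2-TZVP in 47, turns in none and is too close to call in 27; this pair is among those counted. For a further pair of this class, the gap at B3LYP-D3(BJ)/def2-SVP stands for the gap at ωB97M-V/def2-TZVP, give or take 1.4 kcal/mol in eight cases of ten; a barrier by itself moves by 2.4 kcal/mol in the median, at least twice as far as a gap (0.7 kcal/mol); the 1.4 kcal/mol comes from the spread of the gaps' moves and says nothing of the error of either level. This pair's gap moves by 1.3 kcal/mol, within the allowance of 1.4 kcal/mol; the order of the two is called at B3LYP-D3(BJ)/def2-SVP and too close to call at ωB97M-V/def2-TZVP.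

How often such an estimate holds was counted on some computed cases of the class; for further cases it may hold less often.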